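`C1CC12[CH:5]=[CH:4][CH:3]=[CH:1]2.C[C:9](c1ccccc1)=[S:2]>>C[C@@:9]1(c2ccccc2)[C@H:5]2C3(CC3)[C@H:1]([CH:3]=[CH:4]2)[S:2]1`

`C1CC12[CH:5]=[CH:4][CH:3]=[CH:1]2.C[C:9](C1CC1)=[S:2]>>C[C@@:9]1(C2CC2)[C@H:5]2C3(CC3)[C@H:1]([CH:3]=[CH:4]2)[S:2]1`

As drawn, from left to right, either reaction is a hetero-Diels-Alder reaction of a diene with a thiocarbonyl compound.

One group separates the two structures: the phenyl member has a phenyl ring on C9 of the thioketone, and the cyclopropyl member has a cyclopropyl ring on that same carbon. The diene is the same molecule in both. It is a five-membered carbon ring with double bonds between C5 and C4 and between C3 and C1. Its fifth ring atom, the carbon joined to both C1 and C5, is a spiro centre shared with a cyclopropane ring. In the thioketone, C9 is double-bonded to the sulfur S2 and also carries a methyl group.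

Two bonds form, the same two in both members. C5-C9 forms between one end of the diene and the thioketone carbon. C1-S2 forms between the other end of the diene and the sulfur. No bond breaks outright. C9-S2 drops to a single bond, C5-C4 drops to a single bond, C3-C1 drops to a single bond, and C4-C3 rises to a double bond. The changed group stands directly on C9, an atom that gains a bond.

Each product is a bridged bicycle. Its six-membered ring runs through C1, C3, C4, C5, C9 and S2, and the spiro carbon bridges C1 and C5, with its cyclopropane ring intact. C9 ends up as a saturated carbon bearing the methyl group, the changed group, S2 and C5.

Every barrier below is computed at B3LYP-D3(BJ)/def2-SVP in the gas phase; the zero of both barriers is the separated molecules; each structure is optimised at B3LYP-D3(BJ)/def2-SVP, and the harmonic frequencies are computed on it at the same level; a gap is called only where it is larger than 1.0 kcal/mol; 298.15 K and 1 atm, ideal gas, are the conditions of the free energies; at the saddle point the two molecules move as one: of two molecules' translation and rotation only one molecule's is left, and the free energy counts that loss where the electronic energy does not.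

The barriers in electronic energy are 5.7 kcal/mol for the phenyl member and 8.2 kcal/mol for the cyclopropyl member; between the two lies a gap of 2.5 kcal/mol, the phenyl member being the lower.

In free energy the calculation gives 20.5 kcal/mol for the phenyl member and 23.3 kcal/mol for the cyclopropyl member; the gap is 2.8 kcal/mol, and the lower barrier is the phenyl member's.

The barriers move by +14.8 kcal/mol for the phenyl member and by +15.1 kcal/mol for the cyclopropyl member between electronic energy and free energy; with its sign, as the cyclopropyl member's barrier less the phenyl member's, the gap reads +2.5 kcal/mol and then +2.8 kcal/mol: a move of 0.3 kcal/mol.

Taking the counted pairs of the class together, 80 pairs of 107 reactions, 14.8 kcal/mol is the median size of a barrier's move and 0.2 kcal/mol that of a gap's; eight of ten gaps move by 0.6 kcal/mol or less; of the 57 pairs with a called gap in electronic energy the order is the same in free energy for 54, the other way round for none and too close to call for 3; the class's count takes in this pair too.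

As for a further pair of this class, the gap in free energy is estimated as the gap in electronic energy, plus or minus 0.6 kcal/mol in eight cases of ten; against a gap's 0.2 kcal/mol, a barrier's own median move is 14.8 kcal/mol: twice as much or more; the 0.6 kcal/mol comes from the spread of the gaps' moves and says nothing of the error of the harmonic treatment.

Here the gap moves by 0.3 kcal/mol, which is within the allowance of 0.6 kcal/mol; the phenyl member has the lower barrier in electronic energy and in free energy alike: the order holds.

How often such an estimate holds was counted on some computed cases of the class; for further cases it may hold less often.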